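Read the structures as drawn, and start with what sits on or next to the reacting atoms: `C[N+:2](=[CH2:7])[CH-:10]/[C:4](C)=[C:9](/F)[CH3:5]>>C[N:2]([CH3:7])/[CH:10]=[C:4](/C)[C:9](F)=[CH2:5]`. As drawn, from left to right, this step is a [1,6] shift of hydrogen from a methyl group, cis to the dipole on the far carbon of the vinyl group, to the methylene end of a vinyl azomethine ylide, giving an N-methyl-1-aminodiene. What sits at the two carbons that exchange the hydrogen? On the left, C5 is a methyl group on C9, and C9 also bears a fluorine atom. C7 is a methylene group double-bonded to N2, and N2 carries a methyl group and the formal plus charge. Between these two ends runs the chain through C10, which carries the formal minus charge, and C4, which bears a methyl group of its own. And on the right? The product, an aminodiene, carries no formal charge. Which bonds are new, and which are gone? H5-C7 forms and H5-C5 breaks, which makes C7 a second methyl group on N2 and C5 the methylene end of the diene. N2-C7 drops to a single bond, and so does C9-C4. C5-C9 rises to a double bond, and so does C4-C10. The class is one in which one molecule becomes another; for both reaction energies the reactant side's energy is taken off the product side's: a difference between the reactant and the product, each at its lowest located minimum; energies, geometries and harmonic frequencies alike come from B3LYP-D3(BJ)/def2-SVP, gas phase; each species counts as an ideal gas at 1 atm, 298.15 K; what is called the entropy term is minus the temperature times the change of entropy: plus where entropy is lost, minus where it is gained. This step's reaction energy: -23.6 kcal/mol in electronic energy, -22.5 kcal/mol in free energy; the correction is +1.1 kcal/mol. The number of molecules stays the same, so translation and nearly all rotation carry over: the entropy term alone comes to +0.3 kcal/mol; zero-point energy and thermal enthalpy account for the other +0.8 kcal/mol of the correction. Over all 17,607 computed steps in which one molecule becomes another, whatever their class, none larger than 26 non-hydrogen atoms, the middle one of the corrections is +0.1 kcal/mol; four in five stay between -1.6 kcal/mol and +3.1 kcal/mol; without a class to go by, the rule by the count of molecules gives the estimate: the electronic reaction energy itself, with a margin of 3.0 kcal/mol. Narrowed to this class (127 counted steps) the median correction is +1.4 kcal/mol and four in five fall between +0.3 kcal/mol and +2.5 kcal/mol; this step's own correction lies inside that range. For a further step of the class: add 1.4 kcal/mol to its electronic reaction energy to obtain the one in free energy; margin 1.1 kcal/mol, which is that range's greatest distance from the median and holds at least four in five of the counted corrections; a margin here is on the correction alone, not on the reaction energy's own accuracy; 1.1 kcal/mol on a median correction of 1.4 kcal/mol: more than half: what the class adds for a further step is the direction of the correction more than a number. On this step the rule by the count of molecules adds nothing: -23.6 kcal/mol against -22.5 kcal/mol computed, 1.1 kcal/mol apart, inside the count's margin of 3.0 kcal/mol. By the class's median, -23.6 kcal/mol plus 1.4 kcal/mol, the estimate for this step is -22.2 kcal/mol: a gap of 0.3 kcal/mol to the computed -22.5 kcal/mol, inside the class's margin of 1.1 kcal/mol; the nearer estimate is the class's.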